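`CO[C:1]1=[C:9](O[Si](C)(C)C)[CH2:3][N:2]=[N:8][CH2:5]1`

Let us start with what is on the board. We have a six-membered ring of four carbons and two nitrogens, and the two nitrogens, N2 and N8, are joined by a double bond. N2 carries the methylene carbon C3, and N8 carries the methylene carbon C5. Next to C3 stands C9, which bears the trimethylsilyloxy group; next to C5 stands C1, which bears the methoxy group. C1 and C9 share the ring's carbon-carbon double bond. So each methylene carbon has an oxygen-bearing ring carbon as its neighbour, and the two oxygen groups differ.

Written out, the step is `CO[C:1]1=[C:9](O[Si](C)(C)C)[CH2:3][N:2]=[N:8][CH2:5]1>>CO[C:1]([C:9](O[Si](C)(C)C)=[CH2:3])=[CH2:5].[N:2]#[N:8]`.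

As drawn, from left to right, this step is a retro-Diels-Alder loss of dinitrogen from a 3,6-dihydropyridazine to a diene.

Reading the two sides against each other, two bonds break, C3-N2 and C5-N8, and the pair of nitrogens leaves as `[N:2]#[N:8]`. C3-C9 and C1-C5 rise to double bonds, and C9-C1 drops to a single bond. N8-N2 becomes the triple bond of dinitrogen. What remains is the diene `[CH2:5]=[C:1](OC)[C:9](=[CH2:3])O[Si](C)(C)C`, a chain of four carbons with the methylene carbons C3 and C5 at its two ends and the oxygen groups still on C9 and C1.

Two conventions for the board: what follows is electronic energy at B3LYP-D3(BJ)/def2-SVP in the gas phase wherever nothing else is named, with each barrier counted from the minimum at the reactant end of the path. Also, by bond order is meant the Wiberg bond order in the IAO basis.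

We look at C3-N2 and C5-N8: at 1% of the stretch of the path in which the bonds change the electronic energy at B3LYP-D3(BJ)/def2-SVP in the gas phase is 3.7 kcal/mol above the minimum at the reactant end of the path, with C3-N2 at 1.54 Å (bond order 0.92), C5-N8 at 1.55 Å (0.91).

Where does the transition state lie? In the calculation, the transition state comes at 28% of the stretch of the path in which the bonds change, and judged by how far the bond changes have come, the transition state is early.

How high is that point? The calculation finds a barrier in electronic energy above the minimum at the reactant end of the path at B3LYP-D3(BJ)/def2-SVP in the gas phase that comes to 10.3 kcal/mol. Beside it stands a barrier in electronic energy above the minimum at the reactant end of the path at ωB97M-V/def2-TZVP//B3LYP-D3(BJ)/def2-SVP in the gas phase that comes to 13.2 kcal/mol.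

Do C3-N2 and C5-N8 change together, or one after the other? Along the path C5-N8 and C3-N2 change together. Looking at each bond, C3-N2 is half changed at 37% of the stretch of the path in which the bonds change, and C5-N8 is half changed at 35% of that stretch. The path runs in one stage.

We return to C3-N2 and C5-N8, the two bonds that tie the nitrogens to the carbons: at 75% of the stretch of the path in which the bonds change the electronic energy at B3LYP-D3(BJ)/def2-SVP in the gas phase is 15.3 kcal/mol below the minimum at the reactant end of the path, with C3-N2 at 2.29 Å (bond order 0.12), C5-N8 at 2.31 Å (0.11).

At 75% of that stretch the path is not yet at its end: the energy there lies 22.4 kcal/mol above the minimum at the product end of the path.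

The step as a whole has a -37.7 kcal/mol reaction energy in electronic energy between the minima at the two ends of the path at B3LYP-D3(BJ)/def2-SVP in the gas phase.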